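On the left of `C[C:2](N)=[CH2:3].O[CH:8]([NH2:5])[CH3:1]>>O[CH:8]=[CH2:1].C[C:2](N)([CH3:3])[NH2:5]`, C2 carries a methyl group and an amino group and is doubly bonded to the methylene end C3. In the second molecule, C8 carries a hydroxyl group, the amino nitrogen N5 and the methyl carbon C1, and H1 sits on C1. Reading across the arrow, H1 passes from C1 to C3 and N5 passes from C8 to C2. So C1-H1 and C8-N5 break, H1-C3 and N5-C2 form, C8-C1 rises to a double bond, and C2-C3 drops to a single bond. The products are `[CH2:1]=[CH:8]O`, with the hydroxyl group on a carbon-carbon double bond, and `C[C:2]([CH3:3])(N)[NH2:5]`, in which C2 carries two amino groups and two methyl groups. At the saddle point the reacting atoms form a ring of six atoms: C1, H1, C3, C2, N5 and C8.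

This saddle point and the minima on both sides were optimised at B3LYP-D3(BJ)/def2-SVP. Three further levels are single points on those geometries: B3LYP/def2-SVP, M06-2X/def2-TZVP and ωB97M-V/def2-TZVP. How far does the barrier differ from one level to the next, and how high does it stand at each? What does the reaction energy come to? The level is B3LYP-D3(BJ)/def2-SVP in the gas phase and the energies are given in electronic energy, unless something else is named; a barrier is counted from the separated molecules.

The dispersion term comes with a shift of its own: at B3LYP-D3(BJ)/def2-SVP, in electronic energy, the D3(BJ) dispersion term lowers the barrier, counted from the separated molecules, by 6.9 kcal/mol. The remaining two levels differ from the geometry's own level in both functional and basis set. For the first of them, in electronic energy in the gas phase, the change from B3LYP-D3(BJ)/def2-SVP to M06-2X/def2-TZVP//B3LYP-D3(BJ)/def2-SVP raises the barrier, counted from the separated molecules, by 7.7 kcal/mol. For the second, in electronic energy in the gas phase, the change from B3LYP-D3(BJ)/def2-SVP to ωB97M-V/def2-TZVP//B3LYP-D3(BJ)/def2-SVP raises the barrier, counted from the separated molecules, by 6.4 kcal/mol.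

The barriers themselves come next, in the same order of levels. Keeping the structures of the saddle point and of the minima on both sides as B3LYP-D3(BJ)/def2-SVP gave them, the barrier in electronic energy above the separated molecules in the gas phase is 57.4 kcal/mol at B3LYP-D3(BJ)/def2-SVP, 64.2 kcal/mol at B3LYP/def2-SVP, 65.0 kcal/mol at M06-2X/def2-TZVP and 63.7 kcal/mol at ωB97M-V/def2-TZVP.

Now the reaction energies, taken level by level. The optimisation level itself returns a reaction energy in electronic energy between the separate, relaxed molecules of the two sides at B3LYP-D3(BJ)/def2-SVP in the gas phase that comes to 5.6 kcal/mol. The single point with the dispersion term removed returns a reaction energy in electronic energy between the separate, relaxed molecules of the two sides at B3LYP/def2-SVP//B3LYP-D3(BJ)/def2-SVP in the gas phase that comes to 6.6 kcal/mol. The next single point returns a reaction energy in electronic energy between the separate, relaxed molecules of the two sides at M06-2X/def2-TZVP//B3LYP-D3(BJ)/def2-SVP in the gas phase that comes to 5.2 kcal/mol. The last one returns a reaction energy in electronic energy between the separate, relaxed molecules of the two sides at ωB97M-V/def2-TZVP//B3LYP-D3(BJ)/def2-SVP in the gas phase that comes to 4.8 kcal/mol.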